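`CC(C)(C)[N+:9]([B-:6](F)(F)[CH2:5][CH:4]=[CH2:7])=[CH2:2]`

Six atoms, N9, B6, C5, C4, C7 and C2, make up the ring in which the bonds change in `CC(C)(C)[N+:9]([B-:6](F)(F)[CH2:5][CH:4]=[CH2:7])=[CH2:2]>>CC(C)(C)[N:9]([B:6](F)F)[CH2:2][CH2:7][CH:4]=[CH2:5]`. The step drawn here, read from left to right, is a transfer of the allyl group from boron to the imine carbon within the adduct of an allylborane with an imine, over a ring of six, giving an aminoborane.

Which groups sit on these atoms? B6 carries two fluorines and is joined to C5, the start of the allyl chain, and to N9. N9 bears the tert-butyl group and a double bond to C2. The drawing gives B6 a negative and N9 a positive formal charge. C2 and C7 are both methylene ends.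

Which bonds have to change? C7-C2 forms and C5-B6 breaks. In the same step, C7-C4 drops to a single bond, C4-C5 rises to a double bond and N9-C2 drops to a single bond. B6-N9 is drawn single on both sides. The product carries no formal charge on B6 or N9.

How long are the two reacting bonds at the saddle point? The optimised structure has 2.10 Å for C7-C2 and 1.82 Å for C5-B6 at the transition state. The ends of the path give the scale, with C5-B6 measuring 1.64 Å at the reactant end of the path and C7-C2 measuring 1.55 Å at the product end of the path. What shape does the ring take there? It is a chair.

How far has each bond come? By bond order is meant the Wiberg bond order in the IAO basis, by charge the IAO charge, at B3LYP-D3(BJ)/def2-SVP. The saddle point has C7-C2 with a bond order of 0.45 at the transition state, beside C5-B6 with a bond order of 0.58. C7-C2 stands at 44% of its change in bond order, and C5-B6 stands at 32% of its change in bond order. Along the chain, the calculation has C4-C5 with a bond order of 1.31 and C7-C4 with a bond order of 1.46. Around nitrogen come N9-C2 with a bond order of 1.41 and B6-N9 with a bond order of 0.87.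

What of the charges on the two carbons that join? C2 carries -0.05 e on C2 at the reactant end of the path, then -0.09 e on C2 at the transition state. C7 carries -0.33 e on C7 at the reactant end of the path, then -0.31 e on C7 at the transition state.

Where does this place the saddle point between reactant and product? On average the two forming and breaking bonds stand at 38% of their change in bond order. The saddle point is early, and the path has a single stage.

How high is the climb, and where does the step end? The level is ωB97M-V/def2-TZVP//B3LYP-D3(BJ)/def2-SVP in the gas phase, the energies are given in free energy (low modes after Grimme, 1 atm) and a barrier is counted from the reactant at its lowest located minimum, unless something else is named. The calculation gives a barrier of 13.1 kcal/mol above the reactant at its lowest located minimum, in free energy (low modes after Grimme, 1 atm) at ωB97M-V/def2-TZVP//B3LYP-D3(BJ)/def2-SVP in the gas phase. Across the whole step from the allylborane adduct to the aminoborane stands a -21.1 kcal/mol reaction energy between the reactant and the product, each at its lowest located minimum, in free energy (low modes after Grimme, 1 atm) at ωB97M-V/def2-TZVP//B3LYP-D3(BJ)/def2-SVP in the gas phase.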